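Start with what is drawn. `C/[N:3]=[N+:7](\C)[N-:4]C1CC1` is a chain of three nitrogens. N3 carries a methyl group. N7, in the middle, carries a methyl group and the formal positive charge. N4 carries a cyclopropyl group and the formal negative charge. The partner `[CH:8]#[C:6]C(F)F` is a terminal alkyne. C6 carries the difluoromethyl group, and C8 carries only a hydrogen. Both ends of the chain are nitrogens and both ends of the triple bond are carbons, so I can pair them in two ways.

Path 1 is `C/[N:3]=[N+:7](\C)[N-:4]C1CC1.FC(F)[C:6]#[CH:8]>>C[N:3]1[N:7](C)[N:4](C2CC2)[C:6](C(F)F)=[CH:8]1`. Here N3-C8 forms and N4-C6 forms. That puts C6 and its difluoromethyl group on N4, beside the cyclopropyl group. Path 2 is `C/[N:3]=[N+:7](\C)[N-:4]C1CC1.FC(F)[C:6]#[CH:8]>>C[N:3]1[N:7](C)[N:4](C2CC2)[CH:8]=[C:6]1C(F)F`. Here N3-C6 forms and N4-C8 forms. That puts C6 on N3 and the bare C8 on N4. Each path makes two new bonds and closes a drawn ring of five atoms, three nitrogens and two carbons. The triple bond of the alkyne ends as a double bond in that ring, and the N3-N7 double bond ends as a single bond. Only the pairing differs.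

Which pairing comes with the lower barrier? The forecaster reasoned that the cyclopropyl group would make N4 the more nucleophilic end of the chain. It reasoned that C8 would be the more exposed and more electrophilic carbon. Path 2 would pair N4 with C8 and the methylated N3 with C6. The forecaster argued that path 1 would bring the two largest groups together at N4-C6. It thought that path 1 would also set the less nucleophilic N3 against C8. The forecaster expected that path 2 would have the lower barrier.

Unless something else is named, an energy here is an electronic energy at ωB97M-V/def2-TZVP on geometries from B3LYP-D3(BJ)/def2-SVP in the gas phase, and a barrier is counted from the separated molecules. On the barriers: the blind forecast that path 2 would have the lower barrier does not hold: the barrier in electronic energy above the separated molecules at ωB97M-V/def2-TZVP//B3LYP-D3(BJ)/def2-SVP in the gas phase on path 1, 11.1 kcal/mol, and that on path 2, 11.3 kcal/mol, are about the same.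

Now I need the gap itself. The barrier in electronic energy above the separated molecules at ωB97M-V/def2-TZVP//B3LYP-D3(BJ)/def2-SVP in the gas phase of path 2 and that of path 1 lie 0.2 kcal/mol apart, which counts as about the same. And the fork? Path 1 and path 2 lie too close to name a winner.

Next I go to the transition states. Each one holds a ring of five reacting atoms: N3, N7, N4, C6 and C8. I fix my terms here. Bond orders are Wiberg bond orders in the IAO basis and charges are IAO charges, at B3LYP-D3(BJ)/def2-SVP. Then I place each saddle point on its path. The transition state is early in both paths. I set the two side by side. The two paths are about the same in the mean share of their change in bond order that the two forming bonds have made, the charge on N3 and the charge on N4, all at the transition state.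

What differs? The synchronicity at the transition state of path 2, 0.92, is larger than that at the transition state of path 1, 0.84.

Now I look at the two alkyne carbons. One saddle point holds a charge of -0.17 e on C8 at the transition state of path 1 and a charge of -0.12 e on C6. Across the fork, the same two carbons hold a charge of -0.18 e on C8 at the transition state of path 2 and a charge of -0.10 e on C6.

Then I go to the far side of the fork. The two products are `CN1C=C(C(F)F)N(C2CC2)N1C` and `CN1C(C(F)F)=CN(C2CC2)N1C`, isomers built on the same ring. The reaction energy in electronic energy between the separate, relaxed molecules of the two sides at ωB97M-V/def2-TZVP//B3LYP-D3(BJ)/def2-SVP in the gas phase on path 1, -60.7 kcal/mol, is lower than that on path 2, -58.4 kcal/mol.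

I take one more look at the two barriers. The barrier in electronic energy above the separated molecules at B3LYP-D3(BJ)/def2-SVP in the gas phase on path 1, 6.8 kcal/mol, and that on path 2, 6.7 kcal/mol, are about the same.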